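`[CH2:8]=[CH:2][CH:3]=[CH2:5].C[N:9]=[O:7]>>C[N:9]1[CH2:8][CH:2]=[CH:3][CH2:5][O:7]1`

`CO/[CH:5]=[CH:3]/[CH:2]=[CH2:8].C[N:9]=[O:7]>>CO[C@H:5]1[CH:3]=[CH:2][CH2:8][N:9](C)[O:7]1`

Read from left to right, both reactions drawn here are of one class: each is a hetero-Diels-Alder reaction of a diene with a heterodienophile.

Both reactions use the same partner, nitrosomethane, with a methyl group on N9 and a double bond between N9 and O7. In both, the four-carbon chain runs C8, C2, C3, C5, with double bonds at C8-C2 and C3-C5. The same changes happen in the two: C8-N9 forms and C5-O7 forms, closing a ring of six atoms. C8-C2 and C3-C5 each drop to a single bond, N9-O7 drops to a single bond, and C2-C3 rises to a double bond. The hydrogen member uses plain butadiene, with C5 a methylene end. In the methoxy member, a methoxy group replaces one hydrogen on C5, so the changed group sits directly on an atom that gains a bond, the carbon that joins O7. Each product is a ring of N9, C8, C2, C3, C5 and O7, with the methyl group on N9 and a double bond at C2-C3; the methoxy member's product also carries the methoxy group on C5, next to O7.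

No lower barrier is named where the two lie within 1.0 kcal/mol; the level B3LYP-D3(BJ)/def2-SVP and the gas phase apply to every barrier here; no structure is optimised anew for the other kind of energy: geometries and harmonic frequencies are those of B3LYP-D3(BJ)/def2-SVP; both members' barriers are counted from the separated molecules; the free energies are for 298.15 K, each molecule taken as an ideal gas at 1 atm; the free energy, unlike the electronic energy, counts that two separate molecules give up free motion to reach one saddle point. Each member's transition state is the exo one; the endo paths are not compared here.

In electronic energy one finds a barrier of 11.6 kcal/mol for the hydrogen member and of 9.9 kcal/mol for the methoxy member; the methoxy member's is the lower by 1.7 kcal/mol.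

In free energy the barrier is 26.2 kcal/mol for the hydrogen member and 24.9 kcal/mol for the methoxy member; between the two lies a gap of 1.3 kcal/mol, the methoxy member being the lower.

The barriers move by +14.6 kcal/mol for the hydrogen member and by +15.0 kcal/mol for the methoxy member between electronic energy and free energy; the methoxy member's barrier less the hydrogen member's makes a gap of -1.7 kcal/mol before the change and of -1.3 kcal/mol after, a move of 0.4 kcal/mol.

Over 509 counted pairs, made of 516 reactions of this class, a barrier's move has a median size of 15.2 kcal/mol, a gap's move one of 0.4 kcal/mol, and eight of ten gaps move by no more than 0.7 kcal/mol; the order that is called in electronic energy, in 357 pairs, stands in free energy in 325, is turned round in none and is too close to call in 32; this pair is one of those counted.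

If a further pair of this class is in question, the gap in free energy is usually found within 0.7 kcal/mol of the gap in electronic energy; a barrier by itself moves by 15.2 kcal/mol in the median, at least twice as far as a gap (0.4 kcal/mol); the 0.7 kcal/mol comes from the spread of the gaps' moves and says nothing of the error of the harmonic treatment.

The gap of this pair moves by 0.4 kcal/mol, which lies within the 0.7 kcal/mol that covers eight cases of ten; and the order stands: the lower barrier is the methoxy member's in electronic energy and in free energy.

How often such an estimate holds was counted on some computed cases of the class; for further cases it may hold less often.

The electronic barriers are better taken from ωB97M-V/def2-TZVP, which on the same geometries gives 21.9 kcal/mol for the hydrogen member and 19.7 kcal/mol for the methoxy member.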